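Let us begin with the groups as drawn, here for the methylthio member: `CS[c:8]1o[cH:2][cH:5][cH:7]1.C1COC([CH:4]=[O:9])O1>>CS[C@:8]12O[C@H:2]([CH:5]=[CH:7]1)[C@@H:4](C1OCCO1)[O:9]2`. The furan `CS[c:8]1[cH:7][cH:5][cH:2]o1` bears a methylthio group on C8, right beside the ring oxygen, and the aldehyde `[O:9]=[CH:4]C1OCCO1` bears a dioxolane ring on C4. We see two new bonds: C2-C4 forms and C8-O9 forms. The carbonyl bond C4-O9 drops to a single bond, and C5-C7 rises to a double bond. The other member brings in `CO[c:8]1[cH:7][cH:5][cH:2]o1`, with a methoxy group on that same C8. The one change sits directly on an atom that gains a bond.

From the structures one would expect the group on C8 to matter by how well it would stabilise positive charge there. The forecaster reasoned that the methoxy oxygen would give its lone pair to the ring efficiently. The forecaster thought that the sulfur lone pair would overlap less well with the small carbon orbitals. The forecaster expected the methoxy member to have the lower barrier, and it guessed a definite gap between the two.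

The level is ωB97M-V/def2-TZVP//B3LYP-D3(BJ)/def2-SVP in the gas phase, the energies are given in electronic energy and a barrier is counted from the separated molecules, unless something else is named. Each member's transition state is the exo one; the endo paths are not compared here. The blind forecast that the methoxy member would have the lower barrier holds: the barrier in electronic energy above the separated molecules at ωB97M-V/def2-TZVP//B3LYP-D3(BJ)/def2-SVP in the gas phase for the methylthio member, 16.5 kcal/mol, is higher than that for the methoxy member, 11.0 kcal/mol. As to the size of the difference, the blind forecast of 2.0 kcal/mol for the gap by which the methoxy member would lie below the other, both barriers taken in electronic energy above the separated molecules at ωB97M-V/def2-TZVP//B3LYP-D3(BJ)/def2-SVP in the gas phase, came out 3.5 kcal/mol too small. Keeping both members in view, the barrier in electronic energy above the separated molecules at ωB97M-V/def2-TZVP//B3LYP-D3(BJ)/def2-SVP in the gas phase of the methylthio member lies 5.5 kcal/mol above that of the methoxy member.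

Now we turn to the two transition states. Bond orders are Wiberg bond orders in the IAO basis, at B3LYP-D3(BJ)/def2-SVP. The group sits on C8. The bond to ask about now is C8-O9. The share of its change in bond order that C8-O9 has made at the transition state of the methoxy member, 26%, is smaller than that at the transition state of the methylthio member, 33%. Then we turn to the other new bond: the share of its change in bond order that C2-C4 has made at the transition state of the methylthio member, 70%, is larger than that at the transition state of the methoxy member, 64%. Within each member, at the transition state of the methylthio member, C2-C4 is further along than C8-O9, and at the transition state of the methoxy member, C8-O9 is less advanced than C2-C4. Taking the pair as one, the mean share of their change in bond order that the two forming bonds have made at the transition state of the methylthio member, 52%, is larger than that at the transition state of the methoxy member, 45%. How evenly do they change? The synchronicity at the transition state of the methylthio member, 0.65, is larger than that at the transition state of the methoxy member, 0.58. Where on the path do we stand? The transition state is central in both members. And where does the step end? The reaction energy in electronic energy between the separate, relaxed molecules of the two sides at ωB97M-V/def2-TZVP//B3LYP-D3(BJ)/def2-SVP in the gas phase for the methylthio member, -3.8 kcal/mol, is higher than that for the methoxy member, -10.4 kcal/mol. Finally we put the two barriers side by side once more: the barrier in electronic energy above the separated molecules at B3LYP-D3(BJ)/def2-SVP in the gas phase for the methoxy member, 7.9 kcal/mol, is lower than that for the methylthio member, 13.2 kcal/mol.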